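`CO[C:9]1=[C:7](Cl)[CH2:8][O:1][C:3](=O)[CH2:2]1>>CO[C:9]([C:7](Cl)=[CH2:8])=[CH2:2].O=[C:3]=[O:1]`

`N#Cc1ccc([C:9]2=[C:7](Cl)[CH2:8][O:1][C:3](=O)[CH2:2]2)cc1>>N#Cc1ccc([C:9]([C:7](Cl)=[CH2:8])=[CH2:2])cc1.O=[C:3]=[O:1]`

One class holds both reactions shown: taken from left to right as drawn, either one is a retro-hetero-Diels-Alder loss of carbon dioxide from a 3,6-dihydro-2-pyranone to a diene.

One group separates the two reactions: the methoxy member has a methoxy group on C9, bound through its oxygen, and the 4-cyanophenyl member has a 4-cyanophenyl group on C9, bound through the ring carbon para to the cyano group. From here on, the account covers both members at once.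

Left-hand side: one molecule, a six-membered ring of C2, C3, O1, C8, C7 and C9. C3 is the ester carbonyl carbon, O1 is the ester oxygen in the ring, C2 and C8 are methylene carbons, C7 carries the chlorine, and C7 and C9 share the ring's double bond.

Right-hand side: two molecules. One is the open-chain diene, with the carbon chain C2, C9, C7, C8 and methylene ends at C2 and C8. The other is carbon dioxide, made of C3, O1 and the old carbonyl oxygen.

Two ring bonds are gone: C2-C3 breaks and C8-O1 breaks. C2-C9, C7-C8 and O1-C3 each rise to a double bond, and C9-C7 drops to a single bond. Every bond on the right joins atoms already bonded on the left.

The changed group sits right on an atom whose bonds change. On the left, C9 is the ring carbon double-bonded to C7. On the right, C9 is an inner diene carbon, between C2 and C7.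

Lower means further towards the negative; at 1.0 kcal/mol or less apart, two reaction energies are too close to call; the reaction energies compared are electronic ones, for the gas phase; one definition serves both members: right-hand side less left-hand side, taken between the separate, relaxed molecules of the two sides; the structures of reactants and products were optimised once, at B3LYP-D3(BJ)/def2-SVP, and both levels use them.

The reaction energies at B3LYP/def2-SVP are -5.8 kcal/mol (the methoxy member) and -1.4 kcal/mol (the 4-cyanophenyl member); the two differ by 4.4 kcal/mol, with the methoxy member the lower.

Taken at B3LYP-D3(BJ)/def2-SVP, the reaction energy is -1.4 kcal/mol in the methoxy member's case and 2.8 kcal/mol in the 4-cyanophenyl member's; the difference comes to 4.2 kcal/mol, and the lower value belongs to the methoxy member.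

Subtracting the methoxy member's reaction energy from the 4-cyanophenyl member's gives the energy of a formal exchange: the 4-cyanophenyl member's reaction forwards, the methoxy member's backwards.

The shifts from B3LYP/def2-SVP to B3LYP-D3(BJ)/def2-SVP are +4.4 kcal/mol (the methoxy member) and +4.2 kcal/mol (the 4-cyanophenyl member); the difference was +4.4 kcal/mol and becomes +4.2 kcal/mol: a change of 0.2 kcal/mol.

For this class the count runs over 387 pairs, which draw on 306 reactions: by size, reaction energies shift by 4.5 kcal/mol in the median and differences change by 0.4 kcal/mol; eight in ten differences change by no more than 0.9 kcal/mol; 276 pairs can be ranked at B3LYP/def2-SVP, and at B3LYP-D3(BJ)/def2-SVP the ranking is unchanged in 258, reversed in none and lost, as too close, in 18; that count includes this pair.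

In the case of one more pair from this class, take the difference at B3LYP-D3(BJ)/def2-SVP to be its value at B3LYP/def2-SVP: within 0.9 kcal/mol of that value eight times out of ten; the lower member stays the lower in 258 of 276 pairs that can be ranked; for a single reaction energy the median shift is 4.5 kcal/mol, two times the difference's 0.4 kcal/mol or more; what is measured is the change of level, not the error of either level.

This pair's own difference changes by 0.2 kcal/mol between the two settings, within the rule's 0.9 kcal/mol; the methoxy member stays the lower member, at B3LYP/def2-SVP and at B3LYP-D3(BJ)/def2-SVP.

How often such an estimate holds was counted on some computed cases of the class; for further cases it may hold less often.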